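Question: what does "the barrier" mean for the exo cycloaddition of `CO[c:4]1[cH:2][cH:5][cH:3]o1` with `[O:8]=[CH:6]C1CC1` to give `CO[C@@]12C=C[C@@H](O1)[C@@H](C1CC1)O2`, and how high is it under each convention?

Read the drawn structures to begin with. C4 of the furan carries a methoxy group and sits next to the ring oxygen, as does C3, which carries only hydrogen. C6 of the aldehyde bears a cyclopropyl ring and is doubly bonded to O8. Two bonds form: C3-C6 forms and C4-O8 forms. C5-C2 rises to a double bond, while C4-C2, C3-C5 and C6-O8 drop to single bonds. The reacting atoms make a ring of six at the saddle point, and in the product C4 is bonded to three oxygens.

The forecaster reasoned that a carbonyl group is a reluctant two-atom partner and that the furan gives up the stabilisation of its ring. It reasoned that the methoxy group feeds electron density into the furan, so the climb should come out reduced. For the reaction energy, the forecaster argued that two sigma bonds replace a carbonyl pi bond, and it thought that the oxygen lone pairs around C4 would stabilise the product further.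

Now an energy is needed, and with it a convention: unless something else is named, an energy here is an electronic energy at ωB97M-V/def2-TZVP on geometries from B3LYP-D3(BJ)/def2-SVP in the gas phase, and a barrier is counted from the separated molecules. On that footing the saddle point stands for an 18.6 kcal/mol barrier in electronic energy above the separated molecules at ωB97M-V/def2-TZVP//B3LYP-D3(BJ)/def2-SVP in the gas phase. As to the height, the blind forecast of 23.0 kcal/mol for the barrier in electronic energy above the separated molecules at ωB97M-V/def2-TZVP//B3LYP-D3(BJ)/def2-SVP in the gas phase lies 4.4 kcal/mol over the calculated value. The blind forecast of -9.0 kcal/mol for the reaction energy in electronic energy between the separate, relaxed molecules of the two sides at ωB97M-V/def2-TZVP//B3LYP-D3(BJ)/def2-SVP in the gas phase lies 5.5 kcal/mol under the calculated value.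

Next, the kind of energy. Vibrations come in step by step: going from electronic energy to electronic energy with zero-point energy at B3LYP-D3(BJ)/def2-SVP in the gas phase raises the barrier, counted from the separated molecules, by 1.4 kcal/mol. The enthalpy of activation is the difference in enthalpy between the saddle point and the starting molecules, that is, the electronic energy with zero-point and thermal terms added on both sides. For this step, going from electronic energy to enthalpy at B3LYP-D3(BJ)/def2-SVP in the gas phase moves the barrier, counted from the separated molecules, by 0.6 kcal/mol, which counts as about the same. The free energy is another matter: going from electronic energy to free energy (harmonic, 1 atm) at B3LYP-D3(BJ)/def2-SVP in the gas phase raises the barrier, counted from the separated molecules, by 14.9 kcal/mol. With the low modes treated after Grimme, the computed value is a 33.8 kcal/mol barrier in free energy (low modes after Grimme, 1 atm) above the separated molecules at ωB97M-V/def2-TZVP//B3LYP-D3(BJ)/def2-SVP in the gas phase. A change of standard state leaves a 31.6 kcal/mol barrier in free energy (harmonic, 1 M) above the separated molecules at ωB97M-V/def2-TZVP//B3LYP-D3(BJ)/def2-SVP in the gas phase.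

Finally, the level of theory on unchanged geometries: keeping the structures of the saddle point and of the minima on both sides as B3LYP-D3(BJ)/def2-SVP gave them, the barrier in electronic energy above the separated molecules in the gas phase is 17.1 kcal/mol at B3LYP-D3(BJ)/def2-SVP, 16.2 kcal/mol at PBE0-D3(BJ)/def2-TZVP, 19.6 kcal/mol at ωB97X-D/6-311+G(d,p), 21.4 kcal/mol at ωB97X-D/def2-TZVP and 18.6 kcal/mol at ωB97M-V/def2-TZVP.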